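Which bonds do you have to make and break in `C[S@@:4]([CH2:8][CH3:5])=[N:6]S(=O)(=O)c1cccc(F)c1>>[CH2:5]=[CH2:8].C[S:4][NH:6]S(=O)(=O)c1cccc(F)c1`? As drawn, from left to right, this step is a syn elimination of a sulfilimine over five centres, the nitrogen taking the beta hydrogen, giving an alkene and a sulfenamide. Read the labels: H5-N6 forms, H5-C5 breaks and C8-S4 breaks. And C5-C8? It is drawn single on the left, and C5-C8 rises to a double bond on the right. You will also see a bond with no change of partners: the sulfur-nitrogen bond is drawn double on the left and single on the right. Which five centres does the class name mean here? S4, C8, C5, H5 and N6.

What do you have on the left? One molecule, the sulfilimine, and S4 is its sulfur. An ethyl group hangs on S4 through C8, and C5 is the methyl end of that ethyl group. H5 is one of the three hydrogens drawn on C5. What else sits at the reacting atoms? S4 carries a methyl group as well, and the drawing gives S4 a defined configuration. N6 carries a sulfonyl group, and the benzene ring of that group bears a fluorine meta to the sulfonyl sulfur.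

And on the right? Two molecules. One is ethene, built from C5 and C8. The other is the sulfenamide, in which the former H5 sits on N6 beside the sulfonyl group. The mark of configuration at S4 is gone from the drawing of that molecule.

Everything here is at B3LYP-D3(BJ)/def2-SVP in the gas phase, the geometries and harmonic frequencies too; a reaction energy here is the product side's energy less the reactant side's, taken between the separate, relaxed molecules of the two sides; the class is one in which one molecule becomes two. The electronic reaction energy of this step, 1.0 kcal/mol, becomes -2.0 kcal/mol with zero-point energy: the correction amounts to -3.0 kcal/mol. Every vibration keeps some energy even at absolute zero, its zero-point energy; one molecule ends as two, so some vibrations have turned into free motion, and the product side holds less zero-point energy. Whatever the class, over 8,144 computed steps in which one molecule becomes two, the largest with 24 non-hydrogen atoms, the corrections have their median at -3.8 kcal/mol; -5.0 kcal/mol to -2.4 kcal/mol holds four in five; for a step whose class is not counted, that gives: electronic reaction energy less 3.8 kcal/mol, margin 1.4 kcal/mol. Counting this class alone, 39 steps give a median correction of -2.9 kcal/mol, four in five between -3.1 kcal/mol and -2.3 kcal/mol; this step's own correction lies inside that range. The class's rule gives a further step's reaction energy with zero-point energy as its electronic reaction energy less 2.9 kcal/mol, give or take 0.6 kcal/mol (how far that range reaches from its median); a margin here is on the correction alone, not on the reaction energy's own accuracy. Worked on this step, the rule by the count of molecules gives -2.8 kcal/mol; computed: -2.0 kcal/mol; 0.8 kcal/mol apart, inside the count's margin of 1.4 kcal/mol. The class's rule on this step: 1.0 kcal/mol less 2.9 kcal/mol gives -1.9 kcal/mol, 0.1 kcal/mol from the computed -2.0 kcal/mol, inside the class's margin of 0.6 kcal/mol; here the class's rule comes nearer. A basis as small as def2-SVP describes oxidised sulfur poorly. With the geometries unchanged, a better level, ωB97M-V/def2-TZVP, gives this step an electronic reaction energy of +7.1 kcal/mol. With zero-point energy that makes +4.1 kcal/mol, which is uphill, not downhill.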